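Three bonds are at stake in `Cl[Si:1]Cl.CC(C)[SiH3:5]>>CC(C)[SiH2:5][SiH:1](Cl)Cl`: Si1-Si5 forms, Si1-H5 forms, and Si5-H5 breaks. The step drawn here, read from left to right, is an insertion of a silylene into the Si-H bond of a hydrosilane. Take nothing on trust, and begin with what the drawings themselves allow. On the left, `Cl[Si:1]Cl` has Si1 bound to two chlorine atoms and to nothing else. Beside it, `CC(C)[SiH3:5]` has Si5 bound to an isopropyl group and to three hydrogens, and H5 is the one of these that moves. On the right, `CC(C)[SiH2:5][SiH:1](Cl)Cl` has Si1 bound to two chlorine atoms, to Si5 and to the former H5, while Si5 keeps its isopropyl group and its two other hydrogens. Count the hydrogens to be sure: Si5 holds three on the left and two on the right, and Si1 holds none on the left and one on the right.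

So much the drawings do say, and a sceptic stops there. What do they leave open? How high is the barrier? How do the two ends of the path stand against each other? Where does the transition state lie? For these, the structures alone are of no use, and the calculation has to speak. Here the level is B3LYP-D3(BJ)/def2-SVP in the gas phase, energies are told in electronic energy and a barrier is measured from the complex of the two partners, save where something else is named. Bond orders are Wiberg bond orders in the IAO basis.

Where do Si1, Si5 and H5 stand near the reactant end? In the calculation, at 1% of the stretch of the path in which the bonds change, the electronic energy at B3LYP-D3(BJ)/def2-SVP in the gas phase is 1.2 kcal/mol above the complex of the two partners, with Si1-Si5 at 3.22 Å (bond order 0.09), Si1-H5 at 2.17 Å (0.14), Si5-H5 at 1.51 Å (0.81).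

Si5-H5 is the bond to break, and H5 is the atom to watch. What has become of Si5-H5 further up the path? The calculation finds that at 75% of that stretch the energy is 20.4 kcal/mol, with Si1-Si5 at 2.39 Å (bond order 0.65), Si1-H5 at 1.68 Å (0.61), Si5-H5 at 1.79 Å (0.32).

The point at 75% of that stretch is not the path's end: its energy stands 50.0 kcal/mol above the minimum at the product end of the path. The calculation gives a reaction energy that comes to -29.6 kcal/mol in electronic energy between the minima at the two ends of the path at B3LYP-D3(BJ)/def2-SVP in the gas phase.

How high, then, is the barrier? This path carries a barrier that comes to 20.4 kcal/mol in electronic energy above the complex of the two partners at B3LYP-D3(BJ)/def2-SVP in the gas phase. Beside it stands a barrier that comes to 17.7 kcal/mol in electronic energy above the complex of the two partners at ωB97M-V/def2-TZVP//B3LYP-D3(BJ)/def2-SVP in the gas phase. The path runs in one stage.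

Where does the transition state lie, judged by Si1-Si5, Si1-H5 and Si5-H5? At the transition state the three forming and breaking bonds stand, on average, at 65% of their change in bond order; under 40% counts as early and over 60% as late, so it is late; the per cent of the stretch measures something else, the place on the way. And where does it lie on the stretch itself? 75% of the stretch of the path in which the bonds change lies before the transition state.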